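`C[C:7](C/[CH:6]=[CH:2]\N)=[C:9]=O`

As drawn, C7 carries a methyl group and a methylene link, C9 a doubly bonded oxygen, and C2 an amino group, in the step `C[C:7](C/[CH:6]=[CH:2]\N)=[C:9]=O>>C[C@@:7]12C[C@@H:6]1[C@H:2](N)[C:9]2=O`. Two carbon-carbon bonds form and two carbon-carbon double bonds become single bonds: this pattern the step shares with the other members of its class, steps that start from one molecule, all from a public data set, all recomputed alike. The class takes in which changing bonds share an atom and leaves out all else in a structure; in size the members go up to 9 non-hydrogen atoms. The reactant is one open-chain molecule, a ketene: C7 is double-bonded to C9, and C9 to the oxygen. The methylene carbon joins C7 to C6, and C6 is double-bonded to C2. Across that double bond the amino group on C2 stands cis to the methylene carbon, and each of C6 and C2 bears one hydrogen. C7 and C9 carry no hydrogen. C7-C6 forms and C2-C9 forms, and C7-C9 drops to a single bond and C2-C6 drops to a single bond. At the saddle point the reacting atoms C7, C6, C2 and C9 form a ring of four atoms. The product is bicyclic: a four-membered ring of C7, C6, C2 and C9, a cyclobutanone, shares the new C7-C6 bond with a three-membered ring closed through the methylene carbon. In it C7 bears the methyl group, C6 one hydrogen, C2 the amino group and one hydrogen, and C9 the carbonyl oxygen. The geometries come from B3LYP-D3(BJ)/def2-SVP; the barriers, electronic energies in the gas phase, count from the minimum at the reactant end of the path. -0.5 kcal/mol: by so much this step's barrier moves from B3LYP/def2-SVP, 37.3 kcal/mol, to B3LYP-D3(BJ)/def2-SVP, 36.8 kcal/mol. Over 53 steps of the class, computed alike, that change has a median of -0.3 kcal/mol; its middle eight tenths run from -1.6 kcal/mol to +0.1 kcal/mol: this step lies inside that span. In the median the class hardly moves, by -0.3 kcal/mol: what matters is the allowance; for a next step of this class computed alike, add the class's median to its barrier at B3LYP/def2-SVP and allow 1.3 kcal/mol either way for the barrier at B3LYP-D3(BJ)/def2-SVP: eight of ten or more of the counted steps lay inside. This step's own barriers, 37.3 kcal/mol at B3LYP/def2-SVP and 36.8 kcal/mol at B3LYP-D3(BJ)/def2-SVP, differ by 0.5 kcal/mol; adding the median gives 37.0 kcal/mol and leaves 0.2 kcal/mol: within the allowance. This step is one of the 53 steps counted.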